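The ethyl member: `CC[C:3]1=[CH:9][S:2][C:4](C)(C)[CH:7]=[CH:8]1>>CC/[C:3]([CH:9]=[S:2])=[CH:8]/[CH:7]=[C:4](C)C`. The trifluoromethyl member: `C[C:4]1(C)[CH:7]=[CH:8][C:3](C(F)(F)F)=[CH:9][S:2]1>>C[C:4](C)=[CH:7]/[CH:8]=[C:3](/C(F)(F)F)[CH:9]=[S:2]`.

The two reactions shown share their class: either one, taken from left to right as drawn, is a six-electron ring opening of a 2H-thiopyran, in which the bond from sulfur to the saturated ring carbon breaks, to an open-chain thiocarbonyl compound with a cis middle double bond.

Shared by both members, note to self: the left-hand side is a six-membered ring holding one sulfur, and its saturated carbon carries two methyl groups. Atom by atom, that ring runs S2, C9, C3, C8, C7, C4, closing back on S2. The right-hand side is an open chain, with S2 on C9 at one end and C4 with its methyl groups at the other.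

The bond changes are the same for both members. S2-C4 breaks, and with it the ring is gone. S2-C9 rises to a double bond, C4-C7 rises to a double bond, and C8-C3 rises to a double bond. C3-C9 drops to a single bond, and C7-C8 drops to a single bond.

The one group changed from member to member is the group on C3: ethyl in the ethyl member, trifluoromethyl in the trifluoromethyl member. On each side of each reaction it stands directly on C3, itself an atom whose bonds change. C9 lies between C3 and S2, and C8 and C7 lie between C3 and C4; S2 and C4 are the two atoms of the bond that breaks.

Reaction energies are ranked with their signs, the more negative being the lower, and not ranked at 1.0 kcal/mol or less apart; the level B3LYP-D3(BJ)/def2-SVP and the gas phase are common to the four reaction energies; right-hand side less left-hand side, taken between the reactant and the product, each at its lowest located minimum: that is either member's reaction energy; reactants and products keep the structures optimised at B3LYP-D3(BJ)/def2-SVP, where their harmonic frequencies are computed as well; in the free energies the temperature is 298.15 K and each molecule is an ideal gas at 1 atm.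

For the reaction energy in electronic energy the calculation returns 10.5 kcal/mol for the ethyl member and 14.4 kcal/mol for the trifluoromethyl member; the ethyl member's reaction energy is the lower of the two, by 3.9 kcal/mol.

In free energy, 7.7 kcal/mol is computed as the reaction energy of the ethyl member, 11.1 kcal/mol as that of the trifluoromethyl member: the ethyl member is lower in reaction energy by 3.4 kcal/mol.

The difference, the trifluoromethyl member's reaction energy less the ethyl member's, is itself a reaction energy: that of a formal exchange, the trifluoromethyl member's reaction run forwards and the ethyl member's run backwards.

From electronic energy to free energy, -2.8 kcal/mol is the shift of the ethyl member's reaction energy and -3.3 kcal/mol that of the trifluoromethyl member's; the difference was +3.9 kcal/mol and becomes +3.4 kcal/mol: a change of 0.5 kcal/mol.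

From 205 reactions of this class 222 pairs were formed and counted: a pair's difference changes by a median of 0.3 kcal/mol, against 2.8 kcal/mol for a reaction energy alone, both as sizes; in eight pairs out of ten the change is 0.6 kcal/mol or less; a lower member is named in electronic energy in 181 pairs; in free energy that member stays lower in 171, gives way in none, and the call is too close in 10; that count includes this pair.

If the pair is a new one of this class, no correction is applied: the difference in electronic energy is taken over in free energy, and eight times out of ten that misses by 0.6 kcal/mol or less; in 171 of the 181 ranked pairs the lower member stays the same; the 0.3 kcal/mol of a difference compares with 2.8 kcal/mol for a reaction energy on its own: at least double; whether the harmonic treatment is right in itself, these counts do not say.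

The rule, applied to this pair, misses by 0.5 kcal/mol, within the 0.6 kcal/mol allowed; and the ethyl member keeps the lower reaction energy from electronic energy to free energy.

How often such an estimate holds was counted on some computed cases of the class; for further cases it may hold less often.

B3LYP-D3(BJ)/def2-SVP puts the electronic reaction energies too low: on the same geometries ωB97M-V/def2-TZVP gives +17.5 kcal/mol for the ethyl member and +21.2 kcal/mol for the trifluoromethyl member.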